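`c1ccc([C:1]#[N+:5][S-:6])cc1.C/[CH:7]=[CH:2]/CC#N`

A phenyl ring sits on C1 of `c1ccc([C:1]#[N+:5][S-:6])cc1`, N5 carries the positive formal charge, and the terminal S6 carries the negative one. In `C/[CH:7]=[CH:2]/CC#N` a methyl group sits on C7 and a cyanomethyl group on C2, trans across the double bond. The reaction as drawn is `c1ccc([C:1]#[N+:5][S-:6])cc1.C/[CH:7]=[CH:2]/CC#N>>C[C@H:7]1[S:6][N:5]=[C:1](c2ccccc2)[C@@H:2]1CC#N`. The step drawn here, read from left to right, is a 1,3-dipolar cycloaddition of a nitrile sulfide to an alkene. Two bonds form, C1-C2 and S6-C7, and C2-C7 drops to a single bond while C1-N5 drops from a triple to a double bond. The product is a five-membered ring.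

From these structures the forecaster reasoned that a high-energy partner with a small frontier gap should add readily. It reasoned that the phenyl ring on C1 would stabilise the reactant and raise the barrier a little. The forecaster thought the methylene would insulate the cyano group, and it expected no strong electronic push from the alkene. The two alkene substituents should add a cost at both forming bonds. The forecaster reasoned that the large soft sulfur end would bond at long range with less distortion. For the overall step, the forecaster judged that two new sigma bonds and a ring would outweigh the two lost pi bonds and the weak starting molecule, and it expected a downhill step. The forecaster thought a carbon-sulfur bond would be weaker than a carbon-oxygen one, and it expected the internal alkene to give up some substituent stabilisation.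

The setting, unless another is named: electronic energy, ωB97M-V/def2-TZVP//B3LYP-D3(BJ)/def2-SVP, the gas phase, with a barrier measured from the separated molecules. The calculation arrives at a barrier of 11.0 kcal/mol in electronic energy above the separated molecules at ωB97M-V/def2-TZVP//B3LYP-D3(BJ)/def2-SVP in the gas phase. The blind forecast of 11.0 kcal/mol for the barrier in electronic energy above the separated molecules at ωB97M-V/def2-TZVP//B3LYP-D3(BJ)/def2-SVP in the gas phase proved exactly right, which counts as a hit.

The same saddle point can be quoted in other kinds of energy. With zero-point energy included, it presents a barrier of 11.7 kcal/mol in electronic energy with zero-point energy above the separated molecules at ωB97M-V/def2-TZVP//B3LYP-D3(BJ)/def2-SVP in the gas phase. Enthalpy gives a barrier of 11.4 kcal/mol in enthalpy above the separated molecules at ωB97M-V/def2-TZVP//B3LYP-D3(BJ)/def2-SVP in the gas phase. The harmonic free energy comes to a barrier of 23.6 kcal/mol in free energy (harmonic, 1 atm) above the separated molecules at ωB97M-V/def2-TZVP//B3LYP-D3(BJ)/def2-SVP in the gas phase. Treating the low modes after Grimme leads to a barrier of 25.0 kcal/mol in free energy (low modes after Grimme, 1 atm) above the separated molecules at ωB97M-V/def2-TZVP//B3LYP-D3(BJ)/def2-SVP in the gas phase.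

The standard state of a free energy for dissolved molecules is a fixed reference concentration, the molar one, in place of a fixed gas pressure. In that state the harmonic treatment has a barrier of 21.7 kcal/mol in free energy (harmonic, 1 M) above the separated molecules at ωB97M-V/def2-TZVP//B3LYP-D3(BJ)/def2-SVP in the gas phase. The low-mode treatment has a barrier of 23.1 kcal/mol in free energy (low modes after Grimme, 1 M) above the separated molecules at ωB97M-V/def2-TZVP//B3LYP-D3(BJ)/def2-SVP in the gas phase.

Every count so far began at the separated molecules. The two partners also form a complex at the reactant end of the path, and a count can begin there. From that complex the electronic energy shows a barrier of 18.8 kcal/mol in electronic energy above the complex of the two partners at ωB97M-V/def2-TZVP//B3LYP-D3(BJ)/def2-SVP in the gas phase. The low-mode free energy in the molar state shows a barrier of 19.5 kcal/mol in free energy (low modes after Grimme, 1 M) above the complex of the two partners at ωB97M-V/def2-TZVP//B3LYP-D3(BJ)/def2-SVP in the gas phase.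

The step ends on a reaction energy of -52.0 kcal/mol in electronic energy between the separate, relaxed molecules of the two sides at ωB97M-V/def2-TZVP//B3LYP-D3(BJ)/def2-SVP in the gas phase. The blind forecast of -52.0 kcal/mol for the reaction energy in electronic energy between the separate, relaxed molecules of the two sides at ωB97M-V/def2-TZVP//B3LYP-D3(BJ)/def2-SVP in the gas phase proved exactly right, which counts as a hit. The path closes on a reaction energy of -41.2 kcal/mol in electronic energy between the minima at the two ends of the path at ωB97M-V/def2-TZVP//B3LYP-D3(BJ)/def2-SVP in the gas phase.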